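Which bonds have to change? In `C/[N:3]=[C:2](\C1CC1)[N-:4][N+:6]#[C:8]c1cccc(Cl)c1>>C[n:3]1[c:2](C2CC2)[n:4][n:6][c:8]1-c1cccc(Cl)c1`, C8-N3 is the bond that forms, and as drawn no bond breaks. On the left, C8 is triple-bonded to N6, which carries a formal positive charge, while N4 carries a formal negative charge; C2-N3 is drawn double and N4-C2 single. On the right, these five atoms make up one five-membered ring, both formal charges are gone, and the methyl group stands on N3, the cyclopropyl group on C2 and the chlorophenyl group on C8. The step drawn here, read from left to right, is a ring closure of an N-imidoyl nitrile imine to a 4H-1,2,4-triazole.

What has to be known before anything can be said about this closure? Three things. How high is the saddle point? How much of that height belongs to the level at which it is read? And what does the product end of the step look like at each level? The saddle point and the minima on both sides were optimised at B3LYP-D3(BJ)/def2-SVP, and each further level is a single point on those structures. A barrier is always a barrier at some level, which is the reason to ask for each number by name.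

Before any number can be trusted, its terms must be clear: unless something else is named, barriers are counted from the reactant at its lowest located minimum and given in electronic energy, in the gas phase, at B3LYP-D3(BJ)/def2-SVP. On those terms, the climb to the saddle point comes out as a barrier of 4.1 kcal/mol at B3LYP-D3(BJ)/def2-SVP in the gas phase, in electronic energy, above the reactant at its lowest located minimum. What does a single point with another basis set make of the structures? It returns a barrier of 3.2 kcal/mol at B3LYP-D3(BJ)/6-31G(d)//B3LYP-D3(BJ)/def2-SVP in the gas phase, in electronic energy, above the reactant at its lowest located minimum. The remaining single point differs in functional and basis set alike, and it returns a barrier of 4.3 kcal/mol at PBE0-D3(BJ)/def2-TZVP//B3LYP-D3(BJ)/def2-SVP in the gas phase, in electronic energy, above the reactant at its lowest located minimum.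

The product needs the same questioning, since a step has two ends. On the optimised structures, the step has a reaction energy of -55.4 kcal/mol at B3LYP-D3(BJ)/def2-SVP in the gas phase, in electronic energy, between the reactant and the product, each at its lowest located minimum. The single point with the other basis set brings a reaction energy of -57.6 kcal/mol at B3LYP-D3(BJ)/6-31G(d)//B3LYP-D3(BJ)/def2-SVP in the gas phase, in electronic energy, between the reactant and the product, each at its lowest located minimum. The remaining single point brings a reaction energy of -60.3 kcal/mol at PBE0-D3(BJ)/def2-TZVP//B3LYP-D3(BJ)/def2-SVP in the gas phase, in electronic energy, between the reactant and the product, each at its lowest located minimum.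

Now the question a sceptic keeps for the end: how far apart do these barriers stand, level by level? With B3LYP-D3(BJ)/def2-SVP as the reference, B3LYP-D3(BJ)/6-31G(d)//B3LYP-D3(BJ)/def2-SVP moves the barrier, counted from the reactant at its lowest located minimum, by no more than 0.9 kcal/mol, in electronic energy in the gas phase: the two values count as about the same. For the remaining single point, with B3LYP-D3(BJ)/def2-SVP as the reference, PBE0-D3(BJ)/def2-TZVP//B3LYP-D3(BJ)/def2-SVP moves the barrier, counted from the reactant at its lowest located minimum, by no more than 0.2 kcal/mol, in electronic energy in the gas phase: the two values count as about the same.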